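`O=[C:7]=[CH:8]F.c1csc([CH:3]=[O:9])c1>>O=[C:7]1[C@H:8](F)[C@@H:3](c2cccs2)[O:9]1`

`O=[C:7]=[CH:8]Cl.c1csc([CH:3]=[O:9])c1>>O=[C:7]1[C@@H:8](Cl)[C@H:3](c2cccs2)[O:9]1`

The pair shown is made of two reactions of a single class: from left to right as drawn, a [2+2] cycloaddition of a ketene with a carbonyl compound to a beta-lactone each time.

The single change between the two structures is the group on C8: fluorine in the fluoro member, chlorine in the chloro member. The left-hand side of each reaction holds two molecules. One is the ketene, whose C7 carries a doubly bonded oxygen and is also doubly bonded to C8, and whose C8 carries a hydrogen and the varied group. The other is an aldehyde with a thiophene ring attached through the ring carbon next to sulfur; its carbonyl carbon is C3 and its carbonyl oxygen is O9. The right-hand side of each reaction holds one molecule, the beta-lactone, built on a four-membered ring. That ring runs from C7 through C8 and C3 to O9 and back to C7. In both members C8-C3 is a new bond and C7-O9 is a new bond. C8-C7 drops to a single bond, and C3-O9 drops to a single bond. On each side the varied group stands directly on C8, an atom whose bonds change: a ketene carbon on the left-hand side, a ring carbon on the right-hand side.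

Lower means further towards the negative; at 1.0 kcal/mol or less apart, two reaction energies are too close to call; either member's reaction energy is a difference between the separate, relaxed molecules of the two sides: right-hand side less left-hand side; reactants and products keep the structures optimised at B3LYP-D3(BJ)/def2-SVP, where their harmonic frequencies are computed as well; only the kind of energy changes; level and medium stay B3LYP-D3(BJ)/def2-SVP and the gas phase; in the free energies the temperature is 298.15 K and each molecule is an ideal gas at 1 atm; two molecules end as one in both reactions: translation and rotation are given up for vibration, a loss of entropy that the free energy counts and the electronic energy does not.

In electronic energy, -38.0 kcal/mol is computed as the reaction energy of the fluoro member, -31.4 kcal/mol as that of the chloro member, so that the fluoro member lies 6.6 kcal/mol lower.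

The fluoro member has a reaction energy of -21.1 kcal/mol in free energy, the chloro member one of -14.6 kcal/mol, so that the fluoro member lies 6.5 kcal/mol lower.

The difference, the chloro member's reaction energy less the fluoro member's, is itself a reaction energy: that of a formal exchange, the chloro member's reaction run forwards and the fluoro member's run backwards.

The fluoro member's reaction energy shifts by +16.9 kcal/mol between electronic energy and free energy; the chloro member's shifts by +16.8 kcal/mol; the difference was +6.6 kcal/mol and becomes +6.5 kcal/mol: a change of 0.1 kcal/mol.

In this class, where 461 pairs of 357 reactions are counted, one reaction energy shifts by 18.1 kcal/mol and a pair's difference by 0.3 kcal/mol (median sizes); in eight pairs out of ten the difference changes by 0.7 kcal/mol at most; a lower member can be named in electronic energy in 393 pairs: in free energy the same member is lower in 378, the other in none, and the call is too close in 15; that count includes this pair.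

Given a further pair from this class, take the difference in free energy to be its value in electronic energy: within 0.7 kcal/mol of that value eight times out of ten; the ranking is kept in 378 of 393 ranked pairs; single reaction energies are shifted at least twice as much, 18.1 kcal/mol against 0.3 kcal/mol in the median; the counts compare one setting with the other and give no verdict on the harmonic treatment.

Held against that rule, this pair's difference changes by 0.1 kcal/mol, within the rule's 0.7 kcal/mol; and the fluoro member keeps the lower reaction energy from electronic energy to free energy.

How often such an estimate holds was counted on some computed cases of the class; for further cases it may hold less often.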